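`O=c1o[cH:6][cH:1][cH:4][c:9]1C(F)(F)F.OC[C:7]#[CH:3]>>O=C1O[C@H:6]2[CH:1]=[CH:4][C@:9]1(C(F)(F)F)[C:7](CO)=[CH:3]2`

`O=c1o[cH:6][cH:1][cH:4][c:9]1C(F)(F)F.[CH:7]#[CH:3]>>O=C1O[C@H:6]2[CH:1]=[CH:4][C@:9]1(C(F)(F)F)[CH:7]=[CH:3]2`

Each of the two reactions drawn here, read from left to right, is a Diels-Alder reaction of a 2-pyrone with an alkyne.

Both reactions start from the same pyrone, a six-membered ring of one oxygen and five carbons that holds a lactone carbonyl, with a trifluoromethyl group on C9, the ring carbon next to the carbonyl carbon. The four-carbon diene of this ring runs C6, C1, C4, C9, and its ends are C9 and C6, the carbon bonded to the ring oxygen. In both reactions the two carbons of the triple bond, C7 and C3, add across these ends: C9-C7 forms and C6-C3 forms, and no bond breaks. Within the ring, C9-C4 and C1-C6 each drop to a single bond and C4-C1 rises to a double bond, while C7-C3 drops to a double bond. The one group that is changed sits on C7, an atom that gains a bond: in the hydroxymethyl member the alkyne is propargyl alcohol and C7 carries the hydroxymethyl group, and in the hydrogen member the alkyne is acetylene and C7 carries a hydrogen. C3 carries a hydrogen in both. Each product is a bicyclic lactone with C6 and C9 as bridgeheads, joined by three bridges of two atoms: the ring oxygen and carbonyl carbon, C1 and C4, and C3 and C7. The trifluoromethyl group stands on bridgehead C9, and the group from C7 stands on the alkene carbon next to it.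

The zero of both barriers is the separated molecules; the barriers are told at B3LYP-D3(BJ)/def2-SVP, in the gas phase, all of them; which barrier is the lower is said only for gaps over 1.0 kcal/mol; the geometries come from B3LYP-D3(BJ)/def2-SVP for both kinds of energy, the harmonic frequencies from the same level; a free energy here means 298.15 K and an ideal gas at 1 atm for every molecule; two freely moving molecules have become one body at the saddle point, which trades translation and rotation for vibration, and the free energy counts this trade where the electronic energy does not.

In electronic energy one finds a barrier of 17.1 kcal/mol for the hydroxymethyl member and of 17.9 kcal/mol for the hydrogen member, a gap of 0.8 kcal/mol: too close to call.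

For the hydroxymethyl member the barrier in free energy is 30.8 kcal/mol, for the hydrogen member it is 29.7 kcal/mol; the gap is 1.1 kcal/mol, and the lower barrier is the hydrogen member's.

The change from electronic energy to free energy moves the hydroxymethyl member's barrier by +13.7 kcal/mol and the hydrogen member's by +11.8 kcal/mol; taken as the hydrogen member's barrier less the hydroxymethyl member's, the gap is +0.8 kcal/mol in electronic energy and -1.1 kcal/mol in free energy, a move of 1.9 kcal/mol.

For the 533 pairs counted in this class, which 315 reactions make up, the same change of the kind of energy moves a barrier by 13.3 kcal/mol in the median and a pair's gap by 0.6 kcal/mol, sizes without sign; eight of ten gaps move by 1.9 kcal/mol or less; the order that is called in electronic energy, in 344 pairs, stands in free energy in 265, is turned round in 4 and is too close to call in 75; this pair is among those counted.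

Where a further pair of the class comes in, the gap in electronic energy carries over to free energy as it is, within 1.9 kcal/mol in eight cases of ten; a barrier by itself moves by 13.3 kcal/mol in the median, at least twice as far as a gap (0.6 kcal/mol); the 1.9 kcal/mol comes from the spread of the gaps' moves and holds nothing of the error of the harmonic treatment.

With 1.9 kcal/mol, the move of this pair's gap lies within the 1.9 kcal/mol that eight of ten keep; the order of the two is too close to call in electronic energy and called in free energy, with the hydrogen member the lower.

How often such an estimate holds was counted on some computed cases of the class; for further cases it may hold less often.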